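Two carbon-carbon bonds have to be made in `C=C/[CH:8]=[N+:1](\C)[CH2-:9].N#CC[CH:4]=[CH2:6]>>C=C[C@@H:8]1[N:1](C)[CH2:9][C@H:4](CC#N)[CH2:6]1`: C8-C6 and C9-C4. No bond is drawn as breaking outright, but two double bonds of the left side are gone on the right: C8-N1 drops to a single bond, and C6-C4 drops to a single bond. The step drawn here, read from left to right, is a 1,3-dipolar cycloaddition of an azomethine ylide to an alkene.

One partner is `C=C/[CH:8]=[N+:1](/[CH2-:9])C`: N1 carries the formal positive charge and a methyl group, it is joined by a double bond to C8 and by a single bond to C9, and C9 is a methylene end with the formal negative charge. C8 also bears a vinyl group, and that group stands on C8 in the product as well. The other partner is `[CH2:6]=[CH:4]CC#N`: C6 is its terminal methylene carbon and C4 is the inner alkene carbon, which bears the cyanomethyl group. Joining C8 to C6 and C9 to C4 links the two partners at both ends, so N1, C8, C6, C4 and C9 make up a ring. The product `C=C[C@H]1C[C@@H](CC#N)CN1C` accordingly holds a five-membered ring with one nitrogen atom, and on the right both formal charges are gone. The transition state has the endo shape, with cyanomethyl as the reference group on the alkene, and its reacting atoms form a ring of five atoms.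

The path runs in one stage. For the energies below, the level is B3LYP-D3(BJ)/def2-SVP in the gas phase, the energies are given in electronic energy and a barrier is counted from the complex of the two partners, unless something else is named. For the state of each bond, by bond order is meant the Wiberg bond order in the IAO basis, by charge the IAO charge. The pairs to look at are C8 with C6 and C9 with C4, the atoms of the two new bonds: 3% into the stretch of the path in which the bonds change, the electronic energy at B3LYP-D3(BJ)/def2-SVP in the gas phase stands at 1.3 kcal/mol above the complex of the two partners; C8-C6 is 2.74 Å long (bond order 0.09), C9-C4 is 2.75 Å long (0.10).

Where does the transition state lie on this path? The transition state comes at 34% of the stretch of the path in which the bonds change. What are the lengths of C8-C6 and C9-C4 at that place? 34% into the stretch of the path in which the bonds change, the electronic energy at B3LYP-D3(BJ)/def2-SVP in the gas phase stands at 3.5 kcal/mol above the complex of the two partners; C8-C6 is 2.46 Å long (bond order 0.25), C9-C4 is 2.36 Å long (0.30). How high is the barrier at this saddle point? The calculation gives a barrier of 3.5 kcal/mol at B3LYP-D3(BJ)/def2-SVP in the gas phase, in electronic energy, above the complex of the two partners. Beside it stands a barrier of 4.1 kcal/mol at ωB97M-V/def2-TZVP//B3LYP-D3(BJ)/def2-SVP in the gas phase, in electronic energy, above the complex of the two partners. How far have the two forming bonds changed at the transition state? At the transition state the two forming bonds stand, on average, at 25% of their change in bond order; under 40% counts as early and over 60% as late, so it is early; the per cent of the stretch measures something else, the place on the way.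

The bonds to look at then are C8-C6 and C9-C4: 99% into the stretch of the path in which the bonds change, the electronic energy at B3LYP-D3(BJ)/def2-SVP in the gas phase stands at 37.5 kcal/mol below the complex of the two partners; C8-C6 is 1.75 Å long (bond order 0.89), C9-C4 is 1.60 Å long (0.95). The point at 99% of that stretch is not the path's end: its energy stands 10.5 kcal/mol above the minimum at the product end of the path. The step has a reaction energy of -48.0 kcal/mol at B3LYP-D3(BJ)/def2-SVP in the gas phase, in electronic energy, between the minima at the two ends of the path. For steps of this kind the more reliable ωB97M-V/def2-TZVP puts the reaction energy about 9 kcal/mol lower than B3LYP-D3(BJ)/def2-SVP does, which would make it about -57 kcal/mol for this step.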